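Notes on the pyrone step, groups first. In the ring of `COC(=O)[c:3]1[cH:7][cH:9][cH:6]oc1=O`, C3 carries the methyl ester group and is also bonded to the lactone carbonyl carbon. C6 is bonded to the ring oxygen and bears one hydrogen. C7 and C9 link C3 to C6 along the other side of the ring. In `[CH2:5]=[CH:8]C(=O)OC`, C8 carries the methyl ester group and C5 is the methylene end.

Drawn in full: `COC(=O)[c:3]1c(=O)o[cH:6][cH:9][cH:7]1.COC(=O)[CH:8]=[CH2:5]>>COC(=O)[C@:3]12C(=O)O[C@H:6]([CH:9]=[CH:7]1)[CH2:5][C@@H:8]2C(=O)OC`

As drawn, from left to right, this step is a Diels-Alder reaction of a 2-pyrone with an alkene.

Two bonds form, C3-C8 and C6-C5. C8-C5 drops to a single bond. In the drawn product C3 is a quaternary carbon.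

The forecaster reasoned that both partners were electron-poor. It thought that the ring oxygen should push density toward C6, and so mistook C6 for the nucleophilic end of the diene; in fact the oxygen donates toward C9 and C3, and C6 is the electrophilic end. C5 was thought to be the electrophilic end of the alkene. From its mistaken view of C6, the forecaster concluded that C6 and C5 should be the matched pair. It expected C6-C5 to change before C3-C8, since C3-C8 would join two substituted electron-poor carbons and create the quaternary centre at C3. The forecaster argued that this mismatch and the disruption of the delocalized ring should raise the barrier. It pictured both bonds partly formed at a central transition state. It expected a path in one stage with no intermediate.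

Now the path itself. Conventions before any numbers. The bond orders are of Wiberg's kind, in the IAO basis. What follows is electronic energy at B3LYP-D3(BJ)/def2-SVP in the gas phase wherever nothing else is named, with each barrier counted from the complex of the two partners.

Look at C3-C8 and C6-C5: at 26% of the stretch of the path in which the bonds change the electronic energy at B3LYP-D3(BJ)/def2-SVP in the gas phase is 15.3 kcal/mol above the complex of the two partners, with C3-C8 at 2.55 Å (bond order 0.12), C6-C5 at 2.24 Å (0.23).

Where does the transition state lie? The transition state comes at 42% of the stretch of the path in which the bonds change. The blind forecast that the transition state would be central does not hold: the two forming bonds have made 39% of their change in bond order at the transition state, on average: by that measure (under 40% early, over 60% late) it is early; where it lies on the way, in per cent of the stretch, is another measure.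

How high is that saddle point? The calculation gives a barrier in electronic energy above the complex of the two partners at ωB97M-V/def2-TZVP//B3LYP-D3(BJ)/def2-SVP in the gas phase that comes to 21.8 kcal/mol. Next to it stands a barrier in electronic energy above the complex of the two partners at B3LYP-D3(BJ)/def2-SVP in the gas phase that comes to 19.1 kcal/mol. The blind forecast of 22.0 kcal/mol for the barrier in electronic energy above the complex of the two partners at B3LYP-D3(BJ)/def2-SVP in the gas phase came out 2.9 kcal/mol too high.

Do C6-C5 and C3-C8 change together or one after the other? The blind forecast that C6-C5 would change before C3-C8 along the path has the numbers leaning in its favour: they put C6-C5 ahead, though not by enough on every measure for a firm call.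

And the shape of the path? The forecast that the path would run in one stage holds: along the path the bonds change in one stage.

Back to the same four atoms, C3, C8, C6 and C5: at 77% of the stretch of the path in which the bonds change the electronic energy at B3LYP-D3(BJ)/def2-SVP in the gas phase is 3.5 kcal/mol above the complex of the two partners, with C3-C8 at 2.05 Å (bond order 0.65), C6-C5 at 1.59 Å (0.92).

At 77% of that stretch the path is not yet at its end: the energy there lies 18.8 kcal/mol above the minimum at the product end of the path. For the step as a whole the calculation finds a reaction energy in electronic energy between the minima at the two ends of the path at B3LYP-D3(BJ)/def2-SVP in the gas phase that comes to -15.3 kcal/mol. For steps of this kind the more reliable ωB97M-V/def2-TZVP puts the reaction energy about 7 kcal/mol lower than B3LYP-D3(BJ)/def2-SVP does, which would make it about -22 kcal/mol for this step.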